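Start with what you can read off the board: `C[N-:4][N+:6]#[C:1]c1ccc(F)cc1.COC(=O)[C:8]#[N:7]>>COC(=O)[c:8]1[n:4](C)[n:6][c:1](-c2ccc(F)cc2)[n:7]1`. Partner A is `C[N-:4][N+:6]#[C:1]c1ccc(F)cc1`, which bears C1, N4 and N6, and partner B is `COC(=O)[C:8]#[N:7]`, which bears N7 and C8. What sits on the reacting atoms? N4 carries a methyl group and a formal negative charge. Its neighbour N6 carries a formal positive charge and is triple-bonded to C1, and C1 bears a fluorophenyl ring. In partner B, C8 bears the ester group and is triple-bonded to N7.

The step drawn here, read from left to right, is a 1,3-dipolar cycloaddition of a nitrile imine to a cyano group.

Which bonds have to form? Two: C1-N7 and N4-C8. None breaks as drawn. The product holds a five-membered ring of three nitrogens and two carbons. That leaves you with several open questions. Do the two new bonds arrive in step, or does one run ahead of the other? What happens to the two triple bonds on the way? Which partner gives up electrons, and what does it cost to bend each partner into shape?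

Go to the saddle point, which has a single imaginary frequency of 296i cm-1. The optimised structure shows lengths of 2.19 Å for C1-N7 and 2.24 Å for N4-C8 at the transition state. Before you ask how far each bond has come, one convention: the bond orders are of Wiberg's kind, in the IAO basis and the charges are IAO charges, at B3LYP-D3(BJ)/def2-SVP. Now, how far along are they? C1-N7 has covered 19% of the way to its product bond order at the transition state, and N4-C8 has covered 18% of the way to its product bond order. At the transition state, C1-N7 and N4-C8 are about equally far along. Follow the whole path and you find that along the path C1-N7 and N4-C8 change together; indeed, the path has a single stage. And the old triple bonds? At this point the calculation has a C1-N6 bond order of 2.07 at the transition state and an N7-C8 bond order of 2.59. Where does that place the saddle point between reactants and product? This is an early transition state.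

Who gives the electrons? Partner A has given up 0.16 e of charge at the transition state, and partner B has taken up 0.16 e of charge at the transition state. On N4 you find -0.30 e on N4 at the reactant end of the path, and then -0.23 e on N4 at the transition state.

Now for the energies: the setting, unless another is named: electronic energy, ωB97M-V/def2-TZVP//B3LYP-D3(BJ)/def2-SVP, the gas phase, with a barrier measured from the separated molecules. What does the bending cost? The electronic distortion energy of partner A at B3LYP-D3(BJ)/def2-SVP in the gas phase, 13.2 kcal/mol, is larger than that of partner B, 3.4 kcal/mol. Against that bill stands an electronic interaction energy of -19.4 kcal/mol between the two distorted partners at the transition state at B3LYP-D3(BJ)/def2-SVP in the gas phase.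

How high is the pass, then? The calculation gives a barrier of 1.5 kcal/mol at ωB97M-V/def2-TZVP//B3LYP-D3(BJ)/def2-SVP in the gas phase, in electronic energy, above the separated molecules. The same saddle point also carries a barrier of 9.8 kcal/mol at ωB97M-V/def2-TZVP//B3LYP-D3(BJ)/def2-SVP in the gas phase, in electronic energy, above the complex of the two partners.

And where does the step end? It closes with a -96.8 kcal/mol reaction energy at ωB97M-V/def2-TZVP//B3LYP-D3(BJ)/def2-SVP in the gas phase, in electronic energy, between the separate, relaxed molecules of the two sides.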